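`C[C@H:7]1[NH:6][CH2:5][C@@H:2]1N`

A methyl group sits on C7 and an amino group on C2, the two neighbouring ring carbons of the reactant in `C[C@H:7]1[NH:6][CH2:5][C@@H:2]1N>>C/[CH:7]=[CH:2]/N.[NH:6]=[CH2:5]`. What changes in this step is this: a carbon-carbon bond breaks, a carbon-nitrogen bond breaks, a carbon-carbon single bond becomes a double bond and a carbon-nitrogen single bond becomes a double bond; the class of this step holds steps that start from one molecule, taken from two public data sets and computed anew, that share one pattern of such changes with it. The sorting looks at the changing bonds and at which of them share an atom, at nothing beyond in the molecule; the members hold up to 9 non-hydrogen atoms.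

The reactant `C[C@H:7]1[NH:6][CH2:5][C@@H:2]1N` is a saturated ring of four atoms, three carbons and one nitrogen, with no multiple bond in it. Round the ring, C2 is bonded to C7, C7 to N6, N6 to C5, and C5 back to C2. C7 bears the methyl group and one hydrogen, and C2 bears the amino group and one hydrogen; both are stereocentres, with their configurations drawn. N6 carries one hydrogen and no formal charge, and C5 is a methylene carbon. The bonds that break are C2-C5 and C7-N6, which share no atom and lie on opposite sides of the ring. With both gone, the ring is open and two molecules separate. C2-C7 rises to a double bond, and C5-N6 rises to a double bond in the same step. New in `C/[CH:7]=[CH:2]/N` is the double bond between C2 and C7, with the methyl group on C7 and the amino group on C2 drawn trans across it. New in `[CH2:5]=[NH:6]` is the double bond between C5 and N6, joining a methylene end to a nitrogen that bears one hydrogen.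

B3LYP-D3(BJ)/def2-SVP for energies, geometries and harmonic frequencies alike, an ideal gas at 298.15 K and 1 atm; in this class one molecule passes through the saddle point, and barriers count from the minimum at the reactant end of the path. From electronic to Gibbs free energy a barrier adds three changes: zero-point energy, thermal enthalpy, and entropy times minus the temperature. A correction of -4.3 kcal/mol leads from this step's barrier of 81.8 kcal/mol in electronic energy to 77.5 kcal/mol in free energy. -1.0 kcal/mol is the entropy term by itself: translation and nearly all rotation of the single molecule carry through to the saddle point unchanged. Four in five of 77 counted steps of the class show a correction from -4.7 kcal/mol to -2.2 kcal/mol, median -3.5 kcal/mol; this step's correction lies inside that range. Taking 3.5 kcal/mol off the electronic barrier of each of these steps gave the one in free energy to within 1.3 kcal/mol in at least four cases in five: the margin to keep. For this step the median correction gives 78.3 kcal/mol, the computed barrier 77.5 kcal/mol: a gap of 0.8 kcal/mol, inside the margin.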